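What happens to this four-membered sulfur ring when it opens, and how much energy does it take?

Let us go slowly and begin at the reactant end of the path, before any bond has started to change, by writing the step down as drawn: `Br[C@H:1]1[CH:9]=[CH:6][S:4]1>>Br/[CH:1]=[CH:9]/[CH:6]=[S:4]`. The left side is a ring of four atoms. Its members are C1, C9, C6 and S4. C1 carries the bromine and one hydrogen, and it is bonded to both S4 and C9. C9 and C6 share the double bond of the ring, and a single bond joins C6 to S4. The right side is an open chain: bromine sits on C1, then come C9, C6 and S4 in a row, with a double bond at each end of the chain and a single bond in the middle.

As drawn, from left to right, this step is a four-electron ring opening of a 2H-thiete.

Now read off what has to change. S4-C1 breaks. C9-C1 rises to a double bond. S4-C6 rises to a double bond. C6-C9 drops to a single bond. The drawing tells us which bonds differ between the two sides; it leaves open where on the path the transition state lies and how high it stands. Those are questions for the calculation, and two conventions come in here. Unless something else is named, an energy here is an electronic energy at B3LYP-D3(BJ)/def2-SVP in the gas phase and a barrier is counted from the minimum at the reactant end of the path. Also, bond orders are Wiberg bond orders in the IAO basis.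

Take S4-C1 as the bond to look at, the one drawn on the left and absent on the right. How long is it at a point on the climb, and how high does the energy stand there? 23% into the stretch of the path in which the bonds change, the electronic energy at B3LYP-D3(BJ)/def2-SVP in the gas phase stands at 11.4 kcal/mol above the minimum at the reactant end of the path; S4-C1 is 2.13 Å long (bond order 0.86).

S4 and C1 stay the atoms to look at. Where does the transition state lie? The transition state is reached at 60% of the stretch of the path in which the bonds change. And what does it cost to get there? The calculation gives this step a barrier of 17.6 kcal/mol above the minimum at the reactant end of the path, in electronic energy at B3LYP-D3(BJ)/def2-SVP in the gas phase. Beside it stands a barrier of 24.7 kcal/mol above the minimum at the reactant end of the path, in electronic energy at ωB97M-V/def2-TZVP//B3LYP-D3(BJ)/def2-SVP in the gas phase.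

How far has the breaking bond moved in its bond order at the transition state? At the transition state the breaking bond stands at 49% of its change in bond order; under 40% counts as early and over 60% as late, so it is central; the per cent of the stretch measures something else, the place on the way. The path runs in one stage.

At which point has S4-C1 made half of its change? S4-C1 has made half of its change by 61% of the stretch of the path in which the bonds change.

Look at S4-C1 once more, now on the other side of the transition state. How long is it there, and where does the energy stand? 75% into the stretch of the path in which the bonds change, the electronic energy at B3LYP-D3(BJ)/def2-SVP in the gas phase stands at 16.0 kcal/mol above the minimum at the reactant end of the path; S4-C1 is 2.56 Å long (bond order 0.36). The path goes on beyond the point at 75% of that stretch: the energy there is still 25.5 kcal/mol above the minimum at the product end of the path. The calculation finds a -9.5 kcal/mol reaction energy between the minima at the two ends of the path, in electronic energy at B3LYP-D3(BJ)/def2-SVP in the gas phase.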